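Which of the two new bonds moves first, and what does the climb cost? I start from the drawing: `c1csc([C:9]#[N+:2][O-:5])c1.CS[C:3](C)=[CH2:7]>>CS[C@@:3]1(C)[O:5][N:2]=[C:9](c2cccs2)[CH2:7]1`. The step drawn here, read from left to right, is a 1,3-dipolar cycloaddition of a nitrile oxide to an alkene. Partner A is `[O-:5][N+:2]#[C:9]c1cccs1`, which bears N2, O5 and C9, and partner B is `[CH2:7]=[C:3](C)SC`, which bears C3 and C7.

I read the atoms. C9 carries a five-membered sulfur ring and is triply bonded to N2, and N2 holds O5. C3 carries a methyl group and a methylthio group, and C7 is the methylene end. Two bonds form, C9-C7 and O5-C3. C7-C3 drops to a single bond. The drawn C9-N2 goes from triple to double. So a five-membered ring closes through C9, C7, C3, O5 and N2. Three things are open. How far has each bond come at the saddle point? Which partner gives electrons? What does each partner pay to bend into shape?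

Lengths come next. The optimised saddle point has C9-C7 at 2.18 Å and O5-C3 at 2.56 Å at the transition state. I set that beside the finished ring, with a C9-C7 distance of 1.51 Å at the product end of the path and an O5-C3 distance of 1.44 Å.

Now I need bond orders. By bond order is meant the Wiberg bond order in the IAO basis, by charge the IAO charge, at B3LYP-D3(BJ)/def2-SVP. I look at the new bonds. The bond order of C9-C7 at the transition state, 0.30, is larger than that of O5-C3, 0.15. C9-C7 has made 31% of its change in bond order at the transition state, and O5-C3 has made 16% of its change in bond order. The old bonds show a C7-C3 bond order of 1.60 and a C9-N2 bond order of 2.03. On the sequence, I commit: along the path C9-C7 changes before O5-C3. The transition state is early, and the path has a single stage.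

Electrons next. Partner B has given up 0.09 e of charge at the transition state. On the orbitals, the gap from the HOMO of partner B to the LUMO of partner A at B3LYP-D3(BJ)/def2-SVP, 4.1 eV, is smaller than the gap from the HOMO of partner A to the LUMO of partner B at B3LYP-D3(BJ)/def2-SVP, 6.4 eV.

Then the energies. Unless something else is named, barriers are counted from the separated molecules and given in enthalpy, in the gas phase, at PBE0-D3(BJ)/def2-TZVP//B3LYP-D3(BJ)/def2-SVP. Bending comes at a price: the electronic distortion energy of partner B at B3LYP-D3(BJ)/def2-SVP in the gas phase, 4.0 kcal/mol, is smaller than that of partner A, 17.3 kcal/mol. Against that stands an electronic interaction energy of -15.4 kcal/mol between the two distorted partners at the transition state at B3LYP-D3(BJ)/def2-SVP in the gas phase.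

Now the height. The crossing takes a barrier of 9.0 kcal/mol at PBE0-D3(BJ)/def2-TZVP//B3LYP-D3(BJ)/def2-SVP in the gas phase, in enthalpy, above the separated molecules.

Where does the step end? It closes with a -47.6 kcal/mol reaction energy at PBE0-D3(BJ)/def2-TZVP//B3LYP-D3(BJ)/def2-SVP in the gas phase, in enthalpy, between the separate, relaxed molecules of the two sides.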